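`C[C:1](=O)[CH:2](N)/[N:6]=[CH:5]\C`

Which bonds around C1, C2, N6 and C5 have to be made and broken in `C[C:1](=O)[CH:2](N)/[N:6]=[CH:5]\C>>C[C:1](=O)[CH:5](C)/[N:6]=[CH:2]\N`? Steps of two public data sets, computed anew, with the same pattern of forming, breaking and order-changing bonds between the same elements make up its class.

Which bonds change? C2-C1 breaks and C1-C5 forms in the same step: one carbon-carbon bond is lost and another takes its place. C2-N6 rises to a double bond, and C5-N6 drops to a single bond. All four bonds lie among the same four atoms.

What is the reactant? It is an open chain, and it holds no ring. C1 is the carbonyl carbon of a ketone. It bears the doubly bonded oxygen and a methyl group, and its third bond goes to C2. C2 is a saturated carbon that bears one hydrogen, an amino group, C1 and N6. N6 is an imine nitrogen, singly bonded to C2 and doubly bonded to C5. C5 bears one hydrogen and a methyl group.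

What is new in the product? C5 is now a saturated carbon that bears the acetyl group through C1, alongside its hydrogen, its methyl group and N6. C2 now bears only its hydrogen and its amino group beyond the double bond to N6, and these atoms make up an amidine. The ketone remains intact in the acetyl group.

Which atoms make up the saddle point's ring? At the saddle point, C1, C2, N6 and C5 form a ring of four atoms.

How high is the barrier to this step?

Both barriers are electronic energies in the gas phase, counted from the minimum at the reactant end of the path, on geometries from B3LYP-D3(BJ)/def2-SVP. From M06-2X/def2-TZVP to ωB97M-V/def2-TZVP this step's barrier goes from 62.6 kcal/mol to 65.8 kcal/mol: by +3.2 kcal/mol. Among the 135 steps of its class computed alike the median move is +0.7 kcal/mol; between -1.7 kcal/mol and +2.5 kcal/mol lie eight of ten: this step lies over the upper end of that span. For a next step of this class computed alike: add the class's median to the barrier at M06-2X/def2-TZVP and allow for 2.4 kcal/mol: in eight of ten or more of these steps the sum lay that near the barrier at ωB97M-V/def2-TZVP. This step's own sum, 63.3 kcal/mol, misses its barrier at ωB97M-V/def2-TZVP by 2.5 kcal/mol: more than the allowance; with nothing added the two barriers lie 3.2 kcal/mol apart; this step is itself among the 135 steps counted.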